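`C[CH:3]([NH:2]C=O)[CH3:6]`

Bonds to be made and broken here: C6-H2 to make, N2-H2 and C6-C3 to break, in the reaction `C[CH:3]([NH:2]C=O)[CH3:6]>>[CH4:6].C/[CH:3]=[N:2]/C=O`. What changes in this step is this: a carbon-hydrogen bond forms, a carbon-carbon bond breaks, a hydrogen-nitrogen bond breaks and a carbon-nitrogen single bond becomes a double bond; the class of this step holds steps that start from one molecule, taken from two public data sets and computed anew, that share one pattern of such changes with it. The sorting looks at the changing bonds and at which of them share an atom, at nothing beyond in the molecule; the members hold up to 9 non-hydrogen atoms.

The single starting molecule is a formamide with an isopropyl group on nitrogen. N2 is the amide nitrogen, and it carries three things: the formyl carbon, H2 and C3. C3 is the central carbon of the isopropyl group, and it bears one hydrogen, the methyl carbon C6 and a second methyl group with no label. C6 carries three hydrogens of its own. H2 is the one hydrogen on nitrogen in the whole molecule. The four reacting atoms are N2, C3, C6 and H2, joined as a chain: H2 to N2, N2 to C3, C3 to C6. C6-H2 forms between the two ends of that chain; N2-H2 breaks and C6-C3 breaks. At the saddle point these atoms make up a ring of four atoms. C3-N2 rises to a double bond. The product side has two molecules. One is methane, with H2 as the fourth hydrogen on C6. The other is an imine: C3 now bears its hydrogen and the unlabelled methyl group and is double-bonded to N2, which bears the formyl group and no hydrogen, with the methyl group and the formyl group drawn trans across the double bond.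

In this class one molecule passes through the saddle point; level, geometries and harmonic frequencies: B3LYP-D3(BJ)/def2-SVP; an ideal gas, 298.15 K, 1 atm; barriers count from the minimum at the reactant end of the path. From electronic to Gibbs free energy a barrier adds three changes: zero-point energy, thermal enthalpy, and entropy times minus the temperature. A correction of -5.0 kcal/mol leads from this step's barrier of 99.1 kcal/mol in electronic energy to 94.1 kcal/mol in free energy. Taken alone the entropy term amounts to -0.1 kcal/mol; with one molecule, translation is kept and rotation nearly so, and what changes is vibration. The class is counted over 163 steps: their median correction is -5.2 kcal/mol, and four in five of them fall between -7.4 kcal/mol and -3.5 kcal/mol; the step told here lies inside that range. For a further step of the class: its electronic barrier less 5.2 kcal/mol, margin 2.2 kcal/mol: enough in at least four of five counted steps. On this step the rule predicts 93.9 kcal/mol, the calculation finds 94.1 kcal/mol, 0.2 kcal/mol away, inside the margin.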